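How large is the correction on the barrier of this reaction, and what margin do I keep on a further reaction of its class?

Begin with the groups that sit on the reacting atoms, read off the reaction as drawn: `O=c1o[c:9](-c2ccccc2)[cH:2][cH:4][cH:6]1.CS[C:1]#[CH:5]>>CS[C:1]1=[CH:5][C@@:9]2(c3ccccc3)OC(=O)[C@@H:6]1[CH:4]=[CH:2]2`.

The step drawn here, read from left to right, is a Diels-Alder reaction of a 2-pyrone with an alkyne.

The pyrone is a six-membered ring of five carbons and one oxygen. The ring oxygen stands between the carbonyl carbon and C9. C9 bears the phenyl group and no hydrogen. Along the ring from C9 come C2, C4 and C6, each with one hydrogen, and C6 is bonded to the carbonyl carbon. The four carbons C9, C2, C4 and C6 make up the diene. One end of it, C9, carries the phenyl group and the ring oxygen; the other end, C6, carries a hydrogen and the carbonyl carbon.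

The other molecule is a terminal alkyne with a triple bond between C1 and C5. C1 carries a sulfur atom, and that sulfur carries a methyl group. C5 carries one hydrogen.

Two bonds form, and none breaks. C6-C1 joins the end of the diene that bears the hydrogen to the alkyne carbon that bears the sulfur. C9-C5 joins the end that bears the phenyl group to the alkyne carbon that bears the hydrogen. In the pyrone ring, C4-C2 rises to a double bond, C6-C4 drops to a single bond, and C2-C9 drops to a single bond. In the alkyne part, C1-C5 drops to a double bond.

The product is bicyclic. A new ring of six carbons runs through C1, C5, C9, C2, C4 and C6, and the ester group spans C9 and C6 as a third bridge between these two atoms. C9 now bears the phenyl group, the ring oxygen, C2 and C5, and C6 bears its hydrogen, the carbonyl carbon, C4 and C1.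

In this class two molecules meet at the saddle point; level, geometries and harmonic frequencies: B3LYP-D3(BJ)/def2-SVP; ideal gases, 298.15 K, 1 atm each; barriers count from the separated molecules.

From electronic to Gibbs free energy a barrier adds three changes: zero-point energy, thermal enthalpy, and entropy times minus the temperature.

This reaction's barrier: 19.4 kcal/mol in electronic energy, 33.8 kcal/mol in free energy; the correction is +14.4 kcal/mol.

Two molecules become one unit at the saddle point, so free motion turns into vibration: the entropy term alone comes to +14.3 kcal/mol.

In the 157 reactions counted for this class the median correction is +13.5 kcal/mol, four in five from +12.4 kcal/mol to +14.8 kcal/mol; here it lies inside that range.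

Adding 13.5 kcal/mol to the electronic barrier of each of these reactions gave the one in free energy to within 1.3 kcal/mol in at least four cases in five: the margin to keep.

19.4 kcal/mol plus 13.5 kcal/mol makes 32.9 kcal/mol; computed: 33.8 kcal/mol; the gap, 0.9 kcal/mol, lies inside the margin.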